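A: The forecaster could see the structures, the bonds that change, the level and the medium. It saw no number from the calculation. The step as drawn is `CNC(=O)[CH2:7][CH2:6][O:5][C:1](C)=[O:8]>>CNC(=O)[CH:7]=[CH2:6].C[C:1](=[O:5])[OH:8]`.

B: Walk me through what is attached to what.

A: In `CNC(=O)[CH2:7][CH2:6][O:5][C:1](C)=[O:8]` the ester oxygen O5 is bonded to C6 and to the carbonyl carbon C1, whose other oxygen is O8. The neighbouring carbon C7 carries H7 and the amide group.

B: And what has to change?

A: H7-O8 forms, H7-C7 breaks and C6-O5 breaks. C7-C6 rises to a double bond. O5-C1 gains double-bond character while C1-O8 drops to a single bond. That leaves `C=CC(=O)NC` and `CC(=O)O`.

A: The step drawn here, read from left to right, is an ester pyrolysis (syn elimination of an acid from a carboxylic or carbonic ester).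

B: How did the forecaster reason from those structures toward a barrier?

A: The forecaster reasoned that the new double bond would be conjugated with the amide group. It thought this would ease the step. It also judged the hydrogen on C7 to be mildly acidic, and it reasoned that this would help the transfer.

B: Was anything expected to work against the step?

A: The forecaster argued that C6 was a primary carbon and that the cleavage there would be less easy. It concluded that the amide group would still bring the barrier down on balance.

B: What about the geometry?

A: The forecaster expected C6-O5 to be well stretched, since cleavage of the carbon-oxygen bond should be advanced. It expected the hydrogen to stand about midway, with H7-O8 somewhat longer than a finished bond. The forecaster judged that the transition state would be central.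

B: Then let us go to the energies. Where do they start from?

A: Barriers are counted from the minimum at the reactant end of the path; unless something else is named they are given in electronic energy, in the gas phase, at ωB97M-V/def2-TZVP//B3LYP-D3(BJ)/def2-SVP. Between the two ends the calculation has a reaction energy in electronic energy between the minima at the two ends of the path at ωB97M-V/def2-TZVP//B3LYP-D3(BJ)/def2-SVP in the gas phase that comes to 10.0 kcal/mol.

B: How high is the climb?

A: The calculation gives a barrier of 48.9 kcal/mol in electronic energy above the minimum at the reactant end of the path at ωB97M-V/def2-TZVP//B3LYP-D3(BJ)/def2-SVP in the gas phase. The blind forecast of 42.0 kcal/mol for the barrier in electronic energy above the minimum at the reactant end of the path at ωB97M-V/def2-TZVP//B3LYP-D3(BJ)/def2-SVP in the gas phase was 6.9 kcal/mol too low.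

B: Now the saddle point itself. What does the hydrogen do?

A: The reacting atoms form a ring of six atoms, and the amide carbonyl group is s-trans to the forming C7-C6 double bond. On the carbon side, the path goes from H7-C7 measuring 1.10 Å at the reactant end of the path to H7-C7 measuring 1.38 Å at the transition state. On the oxygen side, the path ends with H7-O8 measuring 0.98 Å at the product end of the path, and the saddle point has H7-O8 measuring 1.24 Å at the transition state. The forecast of 1.30 Å for H7-O8 was 0.06 Å too long, which counts as a hit.

B: And the carbon-oxygen bond?

A: It goes from C6-O5 measuring 1.44 Å at the reactant end of the path to C6-O5 measuring 1.90 Å at the transition state. The forecast of 2.02 Å for C6-O5 was 0.12 Å too long, which counts as a hit.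

B: What motion carries the structure over the saddle point?

A: The optimised structure has a single imaginary frequency of 1590i cm-1, and the path has a single stage. H7-O8 makes up 49% of the stretching of the three forming and breaking bonds in the imaginary mode. H7-C7 makes up 50% of the stretching of the three forming and breaking bonds in the imaginary mode. C6-O5 makes up 1% of the stretching of the three forming and breaking bonds in the imaginary mode. Around the central carbon pair, the geometry has an angle H7-C7-C6-O5 of 11° at the transition state.

B: How far have the bonds come at that point?

A: The charges are IAO charges and the bond orders are of Wiberg's kind, in the IAO basis, at B3LYP-D3(BJ)/def2-SVP. The saddle point carries an H7-O8 bond order of 0.42 at the transition state, an H7-C7 bond order of 0.40 and a C6-O5 bond order of 0.44. H7-O8 has covered 53% of the way to its product bond order. H7-C7 has covered 58% of the way to its product bond order. C6-O5 has covered 51% of the way to its product bond order. The three forming and breaking bonds have made 54% of their change in bond order on average. The blind forecast that the transition state would be central holds: the transition state is central.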